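`C[C:5](C)=[C:2]=O.C[C:6]#[CH:8]`

Two methyl groups sit on C5 of the ketene. C5 is doubly bonded to C2, which carries a doubly bonded oxygen. In the alkyne, C6 bears a methyl group and C8 bears a hydrogen. The reaction as drawn is `C[C:5](C)=[C:2]=O.C[C:6]#[CH:8]>>C[C:5]1(C)[C:2](=O)[CH:8]=[C:6]1C`.

As drawn, from left to right, this step is a [2+2] cycloaddition of a ketene with an alkyne to a cyclobutenone.

Which end of the alkyne bonds to which ketene carbon? The hydrogen-bearing end, C8, bonds to C2, and a new C2-C8 bond forms. The methyl-bearing end, C6, bonds to C5, and a new C5-C6 bond forms.

What becomes of the multiple bonds between the reacting atoms? C5-C2 drops to a single bond. C8-C6, triple in the alkyne, drops to a double bond.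

What ring closes? C5, C2, C8 and C6 make a four-membered ring of carbon, and its neighbours C5 and C6 carry the three methyl groups between them.

Barriers are heights above the separated molecules; one level serves throughout, B3LYP-D3(BJ)/def2-SVP, and the energies are electronic; every structure stays as optimised in the gas phase; a solvent model changes the energy alone.

The barrier of this step is 19.8 kcal/mol in the gas phase, 16.9 kcal/mol in a conductor-like polarizable continuum model of acetonitrile; that makes a shift of -2.9 kcal/mol.

In the class as counted, 80 steps, the shift of the barrier has -1.7 kcal/mol as its median and -3.2 kcal/mol to -0.4 kcal/mol as the span of eight in ten; this step is one of the counted; it lies within that span.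

As for a further step of this class, the class's rule gives that step's barrier in the conductor-like model of acetonitrile as the one in the gas phase less 1.7 kcal/mol; the margin on that is 1.5 kcal/mol, the span's greatest distance from the median; such a margin leaves the continuum model's own error aside; more than half of the median shift is margin here (1.5 kcal/mol of 1.7 kcal/mol): the direction carries to a further step, the size much less so.

On the present step 19.8 kcal/mol less 1.7 kcal/mol comes out at 18.1 kcal/mol, while the conductor-like model of acetonitrile gives 16.9 kcal/mol; the gap, 1.2 kcal/mol, lies inside the margin; with nothing taken off the gap would be 2.9 kcal/mol.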